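`c1cncc([C@H:7]([CH:3]=[CH2:6])[O:5][C:4]#[N:9])c1`

Start with the ring of six reacting atoms at the saddle point, which runs C7, O5, C4, N9, C6, C3 and back to C7, in this reaction: `c1cncc([C@H:7]([CH:3]=[CH2:6])[O:5][C:4]#[N:9])c1>>c1cncc(/[CH:7]=[CH:3]\[CH2:6][N:9]=[C:4]=[O:5])c1`. The step drawn here, read from left to right, is a [3,3]-sigmatropic rearrangement of an allylic cyanate or thiocyanate to an isocyanate or isothiocyanate.

What do you have on the left? You have a pyridine ring, and on its carbon meta to the ring nitrogen sits C7. C7 is a stereocentre, and it bears four different things: the pyridine ring, one hydrogen, the vinyl group and the cyanate oxygen O5. In the vinyl group, C3 is joined to C7 and carries one hydrogen, and C3 is double-bonded to the terminal methylene carbon C6. O5 is joined to C4, and C4 is triple-bonded to N9. So two chains leave C7, one through O5 and C4 to N9, the other through C3 to C6. N9 and C6 are the two chain ends, and the reactant has no bond between them.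

Which bonds change? O5-C7 breaks and N9-C6 forms. C4-O5 rises to a double bond, and N9-C4 drops to a double bond. C7-C3 rises to a double bond, and C3-C6 drops to a single bond.

What is new on the right? C6 now bears the nitrogen of an isocyanate group, in which C4 is double-bonded to both N9 and O5. How many hydrogens does C6 carry? It carries two, in both structures. C7 is now a doubly bonded carbon with the pyridine ring and one hydrogen. The pyridine ring and C6 stand cis across the new C7-C3 double bond.

Counted from the reactant at its lowest located minimum; in this class one molecule passes through the saddle point; all at B3LYP-D3(BJ)/def2-SVP in the gas phase, the geometries and harmonic frequencies too. Added here is the change in zero-point energy, the energy that a molecule's vibrations keep even at absolute zero. The barrier goes from 12.3 kcal/mol in electronic energy to 11.2 kcal/mol with zero-point energy: by -1.1 kcal/mol. Four in five of 168 counted reactions of the class show a correction from -1.4 kcal/mol to -0.6 kcal/mol, median -0.9 kcal/mol. What to try on a further reaction of the class: take off 0.9 kcal/mol, allow a margin of 0.5 kcal/mol; at least four cases in five stayed inside that. Here: 11.4 kcal/mol with the median correction, 11.2 kcal/mol by the calculation: 0.2 kcal/mol apart, inside the margin.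

How often such an estimate holds was counted on some computed cases of the class; for further cases it may hold less often.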